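How much can one group on an alkyne carbon change the barrier of a shift that brings sulfur onto that very carbon? I start from the drawing, here the cyclopropyl case: `CC(C)(C)[S:6][O:1][CH2:8][C:2]#[C:4]C1CC1>>CC(C)(C)[S@:6](=[O:1])[C:4](C1CC1)=[C:2]=[CH2:8]`. The other member is `CC(C)(C)[S:6][O:1][CH2:8][C:2]#[C:4]C(F)(F)F`, the same molecule with a trifluoromethyl group in place of the cyclopropyl group. Reading the labels, S6 is bonded to O1, O1 to the methylene carbon C8, C8 to the alkyne carbon C2, and C2 to C4 across the triple bond. C4-S6 forms and C8-O1 breaks, and in the drawn product O1-S6 has become a double bond and C2 carries double bonds to both C4 and C8. The changed group stands directly on C4, an atom that gains a bond; C8, which loses its bond to O1, is separated from C4 by C2. In both members the reacting atoms form a ring of five atoms at the transition state.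

I want three answers. How far apart are the two barriers? What happens to the new bond at C4? And what of the breaking bond at C8?

For the energies, energies are given in electronic energy at ωB97M-V/def2-TZVP//B3LYP-D3(BJ)/def2-SVP in the gas phase and a barrier is counted from the reactant at its lowest located minimum, unless something else is named. In the calculation, from the trifluoromethyl member to the cyclopropyl member the barrier in electronic energy above the reactant at its lowest located minimum at ωB97M-V/def2-TZVP//B3LYP-D3(BJ)/def2-SVP in the gas phase goes up by 9.3 kcal/mol, from 13.3 kcal/mol to 22.6 kcal/mol.

Now the two transition states, one bond at a time, and here by bond order is meant the Wiberg bond order in the IAO basis, at B3LYP-D3(BJ)/def2-SVP. Start with C4-S6, the new bond on the atom that carries the changed group. C4-S6 at the transition state of the cyclopropyl member, 2.34 Å, is longer than that bond at the transition state of the trifluoromethyl member, 1.99 Å, and the share of its change in bond order that C4-S6 has made at the transition state of the trifluoromethyl member, 83%, is larger than that at the transition state of the cyclopropyl member, 48%. Then comes C8-O1, the bond that breaks. C8-O1 at the transition state of the cyclopropyl member, 1.94 Å, is longer than that bond at the transition state of the trifluoromethyl member, 1.74 Å, and the share of its change in bond order that C8-O1 has made at the transition state of the cyclopropyl member, 54%, is larger than that at the transition state of the trifluoromethyl member, 41%.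

Looking inside one molecule, at the transition state of the trifluoromethyl member, C8-O1 is less advanced than C4-S6. As for where each saddle point sits on its path, the transition state of the trifluoromethyl member is late, and the transition state of the cyclopropyl member is central. At the far end of the step, the reaction energy in electronic energy between the reactant and the product, each at its lowest located minimum at ωB97M-V/def2-TZVP//B3LYP-D3(BJ)/def2-SVP in the gas phase for the cyclopropyl member, -3.8 kcal/mol, is higher than that for the trifluoromethyl member, -6.6 kcal/mol.

Does the C8-O1 distance at the transition state go along with the barrier here?

In this pair the lower barrier in electronic energy above the reactant at its lowest located minimum at ωB97M-V/def2-TZVP//B3LYP-D3(BJ)/def2-SVP in the gas phase goes with the shorter C8-O1 distance at the transition state.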